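How far does the barrier of this step move between two kinds of calculation, and what do I allow for on a next step of the same sort?

Read the groups off the drawing, `C/[CH:4]=[N:8]\C[CH:5]=[C:6]=O>>C[C@H:4]1[C:6](=O)[C@H:5]2C[N:8]21`: C4 bears a methyl group and a hydrogen, N8 bears a methylene group, and that methylene links N8 to C5, which bears a hydrogen and stands next to C6, the carbon that holds the oxygen. In this step a carbon-carbon bond forms, a carbon-nitrogen bond forms, a carbon-carbon double bond becomes a single bond and a carbon-nitrogen double bond becomes a single bond; the steps of its class, steps that start from one molecule, taken from a public data set and computed anew, all share this pattern of bonds between the same elements. In the steps of one class the same bonds change and the same ones share an atom; the members have at most 9 non-hydrogen atoms.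

The starting molecule is one open chain with two functions in it: an imine, with C4 double-bonded to N8, and a ketene, with C5 double-bonded to C6 and C6 double-bonded to oxygen. A single methylene group separates N8 from C5. At the saddle point the reacting atoms C4, C5, C6 and N8 form a ring of four atoms. C4-C6 forms between the imine carbon and the carbon that holds the oxygen, and C5-N8 forms between the other ketene carbon and the imine nitrogen. C5-C6 drops to a single bond, and C4-N8 drops to a single bond. The product is bicyclic: a new four-membered ring of C4, C6, C5 and N8 shares the C5-N8 edge with a new three-membered ring closed by the methylene group. C6 is now a ketone carbon, N8 bears three carbons, and C4 and C5 are stereocentres as drawn.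

Barriers from the minimum at the reactant end of the path, in electronic energy, in the gas phase, on geometries optimised at B3LYP-D3(BJ)/def2-SVP. The barrier of this step: 44.2 kcal/mol at B3LYP/def2-SVP; 42.6 kcal/mol at B3LYP-D3(BJ)/def2-SVP; the move, -1.6 kcal/mol. Of its class 91 steps are computed alike: for them that move has a median of -0.4 kcal/mol, and eight of ten lie between -1.6 kcal/mol and +0.5 kcal/mol: this step lies at the lower edge of that span. The class's median move is small, -0.4 kcal/mol, so it is the allowance that counts; for a next step computed alike expect the barrier at B3LYP-D3(BJ)/def2-SVP within 1.2 kcal/mol of its barrier at B3LYP/def2-SVP plus the class's median: it held in eight of ten or more of these steps. With nothing added this step's barriers at B3LYP/def2-SVP and at B3LYP-D3(BJ)/def2-SVP lie 1.6 kcal/mol apart; the class's median added gives a sum of 43.8 kcal/mol, 1.2 kcal/mol away: within the allowance. This step is itself among the 91 steps counted.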